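`C[C:9](C)=[S+:7][O-:5].Fc1ccc([C:4]#[CH:1])cc1`

The bonds to make are C9-C4 and O5-C1, and the step as drawn is `C[C:9](C)=[S+:7][O-:5].Fc1ccc([C:4]#[CH:1])cc1>>C[C:9]1(C)[S:7][O:5][CH:1]=[C:4]1c1ccc(F)cc1`. The step drawn here, read from left to right, is a 1,3-dipolar cycloaddition of a sulfine (a thiocarbonyl oxide) to an alkyne. On the left, C9 carries two methyl groups and is double-bonded to S7, which has a formal plus charge, while O5 on S7 has a formal minus charge. The other molecule is a terminal alkyne: C1 carries the hydrogen and C4 carries the fluorophenyl ring. No bond has to break outright to reach the product. C9-S7 drops to a single bond, and C4-C1 drops to a double bond. The product is a ring of five atoms: C9, S7, O5, C1 and C4.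

At the saddle point the reacting atoms form a ring of five atoms. That saddle point and the minima on both sides were optimised at B3LYP-D3(BJ)/def2-SVP, and every other level here is a single point on those structures. The level is B3LYP-D3(BJ)/def2-SVP in the gas phase, the energies are given in electronic energy and a barrier is counted from the separated molecules, unless something else is named. How high is the barrier to closing this ring? How far does that number differ when the energy of the same structures comes from another level? And what does each level give for the reaction energy?

Take the shifts one level at a time. For the first single point, with B3LYP-D3(BJ)/def2-SVP as the reference, B3LYP/6-31G(d)//B3LYP-D3(BJ)/def2-SVP gives a barrier, counted from the separated molecules, that is 9.8 kcal/mol higher, in electronic energy in the gas phase. Next, with B3LYP-D3(BJ)/def2-SVP as the reference, B3LYP-D3(BJ)/6-31G(d)//B3LYP-D3(BJ)/def2-SVP moves the barrier, counted from the separated molecules, by no more than 0.3 kcal/mol, in electronic energy in the gas phase: the two values count as about the same. Two single points remain, and for the first of them, with B3LYP-D3(BJ)/def2-SVP as the reference, M06-2X/def2-TZVP//B3LYP-D3(BJ)/def2-SVP gives a barrier, counted from the separated molecules, that is 11.4 kcal/mol higher, in electronic energy in the gas phase. For the last one, with B3LYP-D3(BJ)/def2-SVP as the reference, ωB97M-V/def2-TZVP//B3LYP-D3(BJ)/def2-SVP gives a barrier, counted from the separated molecules, that is 11.2 kcal/mol higher, in electronic energy in the gas phase.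

Now the heights themselves. For the closing of the ring, one set of structures, the saddle point and the minima on both sides as optimised at B3LYP-D3(BJ)/def2-SVP, gives a barrier in electronic energy above the separated molecules in the gas phase of 12.9 kcal/mol at B3LYP-D3(BJ)/def2-SVP, 22.7 kcal/mol at B3LYP/6-31G(d), 12.6 kcal/mol at B3LYP-D3(BJ)/6-31G(d), 24.3 kcal/mol at M06-2X/def2-TZVP and 24.1 kcal/mol at ωB97M-V/def2-TZVP.

The product side comes in its own right, level by level. The geometry's own level gives a reaction energy of -56.0 kcal/mol between the separate, relaxed molecules of the two sides, in electronic energy at B3LYP-D3(BJ)/def2-SVP in the gas phase. The first single point gives a reaction energy of -46.2 kcal/mol between the separate, relaxed molecules of the two sides, in electronic energy at B3LYP/6-31G(d)//B3LYP-D3(BJ)/def2-SVP in the gas phase. The next one brings a reaction energy of -55.4 kcal/mol between the separate, relaxed molecules of the two sides, in electronic energy at B3LYP-D3(BJ)/6-31G(d)//B3LYP-D3(BJ)/def2-SVP in the gas phase. Then comes a reaction energy of -44.1 kcal/mol between the separate, relaxed molecules of the two sides, in electronic energy at M06-2X/def2-TZVP//B3LYP-D3(BJ)/def2-SVP in the gas phase. The last single point closes the series with a reaction energy of -45.2 kcal/mol between the separate, relaxed molecules of the two sides, in electronic energy at ωB97M-V/def2-TZVP//B3LYP-D3(BJ)/def2-SVP in the gas phase.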